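`C1CC1[NH+:6](C1CC1)[BH3-:2].C[CH:9]=[O:1]`

Both reactions share one carbonyl partner, `C[CH:9]=[O:1]`, and one reacting core: a nitrogen N6 that bears the hydrogen H6 and is bonded to a boron B2 that bears the hydrogen H2. In the same step H6 passes from N6 to O1 and H2 passes from B2 to C9: H6-O1 and H2-C9 form, H6-N6 and B2-H2 break, and C9-O1 drops to a single bond. One thing differs. The cyclopropyl member starts from `[BH3-:2][NH+:6](C1CC1)C1CC1`, with two cyclopropyl groups on N6, and the ethyl member starts from `[BH3-:2][NH+:6](CC)CC`, with two ethyl groups on N6. N6 is an atom that loses a bond, H6-N6, and the changed groups stand directly on it; B2 is its neighbour, while C9 and O1 belong to the other molecule. How high is the barrier for each member? How far has H6-N6 come at each transition state, and how does it stand beside the other three bonds? Where does each step end?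

Barriers are counted from the separated molecules; unless something else is named they are given in electronic energy, in the gas phase, at ωB97M-V/def2-TZVP//B3LYP-D3(BJ)/def2-SVP. In the calculation, going from the cyclopropyl member to the ethyl member raises the barrier in electronic energy above the separated molecules at ωB97M-V/def2-TZVP//B3LYP-D3(BJ)/def2-SVP in the gas phase by 3.4 kcal/mol, from 3.4 kcal/mol to 6.8 kcal/mol.

The transition states come next. Bond orders are Wiberg bond orders in the IAO basis and charges are IAO charges, at B3LYP-D3(BJ)/def2-SVP. How does H6-N6 stand against H6-O1, the other bond at H6? H6-O1 and H6-N6 are about equally far along at the transition state of the cyclopropyl member, and at the transition state of the ethyl member, H6-O1 and H6-N6 are about equally far along. How does it stand against the two bonds at H2? At the transition state of the cyclopropyl member, H6-N6 is less advanced than H2-C9, and at the transition state of the cyclopropyl member, H6-N6 is less advanced than B2-H2. For the ethyl member, at the transition state of the ethyl member, H6-N6 is less advanced than H2-C9, and B2-H2 is further along than H6-N6 at the transition state of the ethyl member. And the two bonds at H2, set against each other? B2-H2 and H2-C9 are about equally far along at the transition state of the cyclopropyl member, and B2-H2 and H2-C9 are about equally far along at the transition state of the ethyl member. The two new bonds, H2-C9 and H6-O1, remain. At the transition state of the cyclopropyl member, H2-C9 is further along than H6-O1, and at the transition state of the ethyl member, H2-C9 is further along than H6-O1.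

What of the distances and the charges on the reacting atoms? The two members are about the same in the H6-O1 distance, the H2-C9 distance, the H6-N6 distance, the B2-H2 distance, the charge on H6, the charge on N6, the charge on B2, the charge on H2, the charge on C9 and the charge on O1, all at the transition state. Where on the path does each saddle point lie? The transition state of the cyclopropyl member is early, and the transition state of the ethyl member is central. As computed for the end of the step, the reaction energy in electronic energy between the separate, relaxed molecules of the two sides at ωB97M-V/def2-TZVP//B3LYP-D3(BJ)/def2-SVP in the gas phase for the ethyl member, -19.2 kcal/mol, is higher than that for the cyclopropyl member, -21.7 kcal/mol. What do the barriers look like at the level that supplied the geometries? The barrier in electronic energy above the separated molecules at B3LYP-D3(BJ)/def2-SVP in the gas phase for the cyclopropyl member, -4.0 kcal/mol, is lower than that for the ethyl member, -0.5 kcal/mol.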